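The bonds in question, reading `O=[c:9]1[o:6][c:3](-c2cccc(-c3cccc(Cl)c3)c2)[n:4][s:2]1>>O=[C:9]=[O:6].Clc1cccc(-c2cccc([C:3]#[N+:4][S-:2])c2)c1` from left to right: C3-O6 breaks and S2-C9 breaks. As drawn, from left to right, this step is a loss of carbon dioxide from a 1,3,4-oxathiazol-2-one to a nitrile sulfide.

Now the reactant, atom by atom, for my own later use. It is a five-membered ring with no hydrogen on any ring atom. Walking round it gives S2, N4, C3, O6 and C9, and from C9 the walk returns to S2. Drawn with localised bonds, C3 and N4 share a double bond. C9 carries a carbonyl oxygen outside the ring, and that oxygen has no label. So C9 is bonded to S2, O6 and the carbonyl oxygen, while O6 sits between the two ring carbons, C3 and C9. N4, O6 and S2 carry nothing beyond their ring bonds.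

The one other group on the ring sits on C3: a benzene ring, attached through one of its carbons. Meta to that attachment, this benzene ring carries a second benzene ring, and the second ring carries a chlorine meta to the link between the two rings. That whole aryl group goes through to the product unchanged and stays on C3.

Two bonds break, and no new bond forms between atoms that were apart. In the ring, C9-O6 stands right beside both breaking bonds, and cutting those two bonds splits the ring into two fragments. One fragment holds C9, O6 and the carbonyl oxygen, and it is `O=[C:9]=[O:6]`. C9-O6 rises to a double bond, which leaves C9 with a double bond to each oxygen. The other fragment holds C3, N4, S2 and the aryl group, and it is `[S-:2][N+:4]#[C:3]c1cccc(-c2cccc(Cl)c2)c1`. C3-N4 rises to a triple bond. The link between N4 and S2 stays in place, and S2 ends up terminal, bonded to N4 alone. The reactant has no formal charges; in the nitrile sulfide N4 bears a formal positive charge and S2 a formal negative one.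

Two things to pin down for this path: how far have the two breaking bonds come at the saddle point, and where does this step stand among its class?

How far a bond has come means the share that it has made of its change in Wiberg bond order between the path's two ends; energies are electronic, at B3LYP-D3(BJ)/def2-SVP, in the gas phase, counted from the minimum at the reactant end of the path. This step's barrier is 33.8 kcal/mol and its reaction energy +8.4 kcal/mol. At the saddle point C3-O6 measures 2.05 Å (bond order 0.27) and S2-C9 measures 2.19 Å (bond order 0.52). 62%: so far, on the mean, the two breaking bonds have come at the saddle point; over 44 steps of the class, computed alike, the median is 62%, and the middle eight tenths run from 61% to 63%: this step lies at that median. These steps split at their median reaction energy, +8.6 kcal/mol: the less uphill half has its saddle points at a median of 62%, the other half at 62%: within a point of each other: in this class the two halves do not part; this step is of the less uphill half. Three classes, computed alike and ordered by their median reaction energies, each with that median and, behind it, the median of how far the bonds have come at its saddle points: 222 steps of the kind a diimide reduction of an alkene: -71.4 kcal/mol, 21%; 657 steps of the kind a 1,3-dipolar cycloaddition of a diazo compound to an alkene: -23.3 kcal/mol, 34%; this step's own class, 44 steps: +8.6 kcal/mol, 62%. Over the steps of this step's class the bond in C3-O6's place is the further along at the saddle point in 100 of every 100, the one in S2-C9's place in 0; in 0 the two are level or no call can be made; in this step C3-O6 is the further along. Within one point of the median of this step's class: there lie eight of ten or more of its steps, and so much a next step of the class has to allow for. With the geometries unchanged, a better level, ωB97M-V/def2-TZVP, gives this step a barrier of 41.4 kcal/mol and a reaction energy of +17.5 kcal/mol. At ωB97M-V/def2-TZVP the median reaction energy for this step's class would be about +18 kcal/mol in place of +8.6 kcal/mol. At ωB97M-V/def2-TZVP the median reaction energy for the 1,3-dipolar cycloaddition of a diazo compound to an alkene would be about -31 kcal/mol in place of -23.3 kcal/mol.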